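How far along its path does the saddle point of this reaction between a pyrone and an alkene lie, and where does that place it among the steps of its class?

At the reactant end of the path, before any bond has started to change, the two molecules stand as in `O=c1o[cH:7][cH:5][cH:3][cH:2]1.CC(=O)N(C)[CH:6]=[CH2:1]>>CC(=O)N(C)[C@@H:6]1[C@@H:7]2OC(=O)[C@@H:2]([CH:3]=[CH:5]2)[CH2:1]1`.

As drawn, from left to right, this step is a Diels-Alder reaction of a 2-pyrone with an alkene.

The pyrone is `O=c1o[cH:7][cH:5][cH:3][cH:2]1`, a six-membered ring of five carbons and one oxygen. Going round from the ring oxygen, the ring runs through C7, C5, C3 and C2 to the carbonyl carbon, which closes back onto that oxygen. The ring is a cyclic ester. In this drawing C2-C3 and C5-C7 are double bonds, and C3-C5 is the single bond between them. Each of these four carbons carries one hydrogen. C2 and C7 are the ends of the diene: C2 is joined to the carbonyl carbon, and C7 to the ring oxygen.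

The alkene is `CC(=O)N(C)[CH:6]=[CH2:1]`. C1 is its methylene end, with two hydrogens and no other group. C6 carries one hydrogen and the nitrogen of an amide, and that nitrogen also bears a methyl group and an acetyl group.

Two bonds form: C2-C1 and C7-C6. The methylene end of the alkene thus goes to the carbonyl side of the diene, and the carbon that bears nitrogen goes to the oxygen side. Nothing breaks as drawn. C1-C6 drops to a single bond, C2-C3 and C5-C7 each drop to a single bond, and C3-C5 rises to a double bond.

The product is `CC(=O)N(C)[C@@H:6]1[C@@H:7]2OC(=O)[C@@H:2]([CH:3]=[CH:5]2)[CH2:1]1`. C2 and C7 are its bridgeheads, linked by three bridges of two atoms each: C3 and C5, C1 and C6, and the carbonyl carbon with the ring oxygen. The ester group stays whole in its bridge, and the amide group stays whole on C6. C2 and C7 each keep their hydrogen and now have four single bonds. C7 bears the ring oxygen and is joined to C6, which bears the amide nitrogen, so oxygen and nitrogen stand on neighbouring carbons. C3 and C5 remain alkene carbons, each with its hydrogen.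

Energies are electronic, at B3LYP-D3(BJ)/def2-SVP in the gas phase, counted from the complex of the two partners; how far a bond has come means the share made of its change in Wiberg bond order between the path's two ends.

The step has a barrier of 28.8 kcal/mol and a reaction energy of -9.6 kcal/mol.

The saddle point has C2-C1 at 2.11 Å (bond order 0.46) and C7-C6 at 2.19 Å (bond order 0.39).

At the saddle point the two forming bonds have come 45% of their way on the mean; its class, 181 steps computed alike, has a median of 40%, with eight of ten from 37% to 43%: this step lies over the upper end of that span.

Cut in two at their median reaction energy, -14.4 kcal/mol, these steps stand so: the more downhill half has its saddle points at a median of 40%, the other half at 41%: within a point of each other: in this class the two halves do not part; this step is of the less downhill half.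

Its class beside two others computed alike, in the order of their median reaction energies; each gives that median and the median of how far the bonds have come at the saddle points: a 1,3-dipolar cycloaddition of an azimine to an alkyne, 417 steps: -50.3 kcal/mol, 30%; this step's class, 181 steps: -14.4 kcal/mol, 40%; a four-electron ring opening of a 1-azetine, 354 steps: -6.3 kcal/mol, 47%.

On a next step of this step's class allow for 3 points to either side of the class's median: eight of ten or more of its steps lie within that. With the geometries unchanged, a better level, ωB97M-V/def2-TZVP, gives this step a reaction energy of -17.1 kcal/mol. At ωB97M-V/def2-TZVP the median reaction energy for this step's class would be about -21 kcal/mol in place of -14.4 kcal/mol.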